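Which groups sit on or next to the reacting atoms of `C[C:6](/[CH:7]=[C:1](/Cl)[CH:2]=[CH2:9])=[C:8]=O>>C[C:6]1=[CH:7][C:1](Cl)=[CH:2][CH2:9][C:8]1=O`? C8 is the ketene carbon, doubly bonded to oxygen, and its neighbour C6 bears a methyl group. C9 is the methylene end of the chain, doubly bonded to C2. The chlorine stands on C1, between C7 and C2.

The step drawn here, read from left to right, is a six-electron ring closure of a dienylketene to a cyclohexa-2,4-dienone.

Which bonds change between these atoms? C8-C9 forms. C8-C6 drops to a single bond, C7-C1 drops to a single bond, and C2-C9 drops to a single bond. C6-C7 rises to a double bond, and C1-C2 rises to a double bond.

What is new in the product? It has a six-membered carbon ring. C8 is now a ring ketone carbon bonded to C6 and C9, and C9 is a ring methylene group between C8 and C2.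

B3LYP-D3(BJ)/def2-SVP for energies, geometries and harmonic frequencies alike, an ideal gas at 298.15 K and 1 atm; in this class one molecule passes through the saddle point, and barriers count from the reactant at its lowest located minimum.

Zero-point energy, thermal enthalpy and entropy all change on the way up; the first two changes, and minus the temperature times the third, make the electronic barrier a free energy of activation.

In free energy the barrier of this step reads 11.6 kcal/mol, in electronic energy 10.8 kcal/mol: they differ by the correction, +0.8 kcal/mol.

+1.9 kcal/mol is the entropy term by itself: translation and nearly all rotation of the single molecule carry through to the saddle point unchanged.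

The class is counted over 122 steps: their median correction is +1.3 kcal/mol, and four in five of them fall between +0.5 kcal/mol and +2.1 kcal/mol; the step told here lies inside that range.

With only the electronic barrier of a further step in hand: add 1.3 kcal/mol, keep 0.8 kcal/mol as margin; at least four of five counted steps lay inside.

Here: 10.8 kcal/mol plus 1.3 kcal/mol makes 12.1 kcal/mol, against 11.6 kcal/mol computed: 0.5 kcal/mol apart, inside the margin.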